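How far apart do two calculations put the barrier of this step, and what do I allow for on a next step of its kind?

Start with the drawing: `C[C:6]#[N+:8][C-:1](Br)[C:7](C)=[O:9]>>C[c:6]1[n:8][c:1](Br)[c:7](C)[o:9]1`. The step drawn here, read from left to right, is a ring closure of a C-acyl nitrile ylide to an oxazole.

C6 carries a methyl group and is joined by a triple bond to N8, which bears the positive charge. N8 is bonded to C1, which bears the negative charge and a bromine atom. C1 is bonded to C7, which carries the second methyl group and a double bond to O9. The new bond C6-O9 forms and closes a five-membered ring. C1-C7 rises to a double bond, C7-O9 drops to a single bond, and C6-N8 drops from a triple to a double bond. In the oxazole, O9 stands between C6 and C7, and the formal charges are gone.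

Geometries from B3LYP-D3(BJ)/def2-SVP; on them electronic energies in the gas phase, barriers from the reactant at its lowest located minimum. This step's barrier is 3.5 kcal/mol at M06-2X/def2-TZVP and 1.7 kcal/mol at ωB97M-V/def2-TZVP: it moves by -1.8 kcal/mol. The median move among 53 steps of its class computed alike is -1.9 kcal/mol; eight of ten of those steps lie between -3.2 kcal/mol and -1.3 kcal/mol: this step lies inside that span. For a next step computed alike, put the ωB97M-V/def2-TZVP barrier at the M06-2X/def2-TZVP barrier plus the class's median, allowance 1.3 kcal/mol: of the steps counted, eight of ten or more bear that out. Taken as it is, this step's barrier at M06-2X/def2-TZVP misses the one at ωB97M-V/def2-TZVP by 1.8 kcal/mol; adding the median gives 1.6 kcal/mol and leaves 0.1 kcal/mol: within the allowance. The 53 steps counted include this step.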